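`C/[N:5]=[C:9](/C)C[CH2:3][CH:4]=O`

Begin with the ring of four atoms at the saddle point, C3, C4, N5 and C9, where the bonds change in this reaction: `C/[N:5]=[C:9](/C)C[CH2:3][CH:4]=O>>C[N:5]([CH:4]=O)[C:9]1(C)C[CH2:3]1`. Sorted by what happens to the bonds, this step stands with steps that start from one molecule, from a public data set, recomputed at one level, in which likewise a carbon-carbon bond forms, a carbon-nitrogen bond forms, a carbon-carbon bond breaks and a carbon-nitrogen double bond becomes a single bond. Membership goes by the changing bonds and by which of them share an atom, not by what else the molecule bears; the largest member has 10 non-hydrogen atoms. What do you have at the start? You have one open chain with an imine at one end and an aldehyde at the other. N5 bears a methyl group and is double-bonded to C9. C9 bears a second methyl group and an unlabelled methylene group, and that methylene group is joined to C3, itself a methylene carbon. C3 is bonded to C4, the aldehyde carbon, which bears its oxygen and its hydrogen. Read along the chain, and you find C4 and N5 at the two ends of a stretch of five atoms, with C3 and C9 separated by one methylene group. Which bonds change? C3-C4 breaks. C3-C9 forms. C4-N5 forms. C9-N5 drops to a single bond. What is new in the product? A three-membered carbon ring holds C3, C9 and the unlabelled methylene group, and C9 bears N5 and its methyl group on that ring. C4 is now a formyl carbon on N5, so the product is a formamide whose nitrogen also bears the methyl group and C9.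

Both barriers count from the minimum at the reactant end of the path, at B3LYP-D3(BJ)/def2-SVP in the gas phase, with geometries and harmonic frequencies of that level; in this class one molecule passes through the saddle point. Zero-point energy is what a molecule's vibrations keep at absolute zero; a barrier takes in its change from starting point to saddle point. This step's barrier is 68.4 kcal/mol in electronic energy and 67.0 kcal/mol with zero-point energy: a correction of -1.4 kcal/mol. 99 steps of the class are counted: their median correction is -2.4 kcal/mol, and four of five run from -3.3 kcal/mol to -1.5 kcal/mol; this step's correction lies over that range. On a further step of the class take 2.4 kcal/mol off the electronic barrier and keep a margin of 0.9 kcal/mol: that held in at least four of five counted steps. Applied here the rule yields 66.0 kcal/mol, the calculation 67.0 kcal/mol; that leaves 1.0 kcal/mol, which is outside the margin.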